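A: The forecaster saw the structures, the bonds that change, the level and the medium. It saw no number of the calculation.

B: Which structures?

A: This step: `C(S(=O)(c1ccc(Oc2cc(cc3nn(cc23)C)C(N(c2ncc([n:1][c:8]2)C)C[CH:4]=[CH2:5])=O)cc1)=O)C>>c1(Oc2cc(C(=O)N3C[CH:4][CH2:5][c:8]4[n:1]c(C)cnc34)cc3c2cn(n3)C)ccc(S(=O)(CC)=O)cc1`. Read left to right, the step is a six-membered ring closure by an aryl radical onto an allyl group.

B: Read it for me.

A: C8 is the radical carbon of the pyrazine ring and stands next to N1. C5 is the terminal carbon of the allyl group on the amide nitrogen, and C4 is its neighbour. C5-C8 forms, C5-C4 falls to a single bond, and the drawn product carries its radical at C4.

B: What did the forecaster make of the radical?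

A: The forecaster judged aryl radicals to be very reactive. It reasoned that N1 and the pyrazine ring would make this one more electrophilic, and that it should add readily to a terminal alkene.

B: So nothing stands in the way?

A: The forecaster thought the short tether would impose a cost. It pictured the allyl chain twisting around the amide nitrogen to bring C5 to the in-plane orbital at C8. It concluded that the barrier should lie above the value for the same addition between two separate molecules.

B: And the forming bond?

A: The forecaster expected a strongly exothermic closure and an early transition state, with C5-C8 long. It reasoned that the tether should pull that separation slightly shorter than in an addition with no tether.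

B: Now the calculation. What stands behind its numbers?

A: The scale is gas-phase electronic energy, from the starting minimum. Both geometries and energies were obtained with OrbMol v2, which is a neural network potential.

B: How do the two minima compare?

A: The calculation yields a reaction energy of -34.5 kcal/mol between the minima at either end.

B: And the barrier?

A: The closure faces an 8.5 kcal/mol barrier. The blind forecast of 8.0 kcal/mol for the barrier lies 0.5 kcal/mol under the calculated value. The path was followed from a single initial conformer.

B: How do the changing bonds compare across the three structures?

A: The alkene bond shows C5-C4 of length 1.32 Å at the reactant end of the path, C5-C4 at 1.35 Å at the saddle point and C5-C4 at 1.49 Å at the path's end. The ring bond at the radical carbon shows N1-C8 measuring 1.26 Å at the path's reactant end, N1-C8 at 1.28 Å in the transition structure and N1-C8 at 1.32 Å at the product end of the path.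

B: And the new bond?

A: The closed ring carries a C5-C8 separation of 1.50 Å at the product end. The closure itself shows C5-C8 of length 2.26 Å at the transition state, and the guess of 2.30 Å for C5-C8 is 0.04 Å longer than the calculated value. The potential approximates ωB97M-V/def2-TZVPD.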